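What can be trusted before any number appears? Only the drawings. Both reactants, `[CH2:1]=[CH:7][CH2:3][O:2][c:12]1cc[cH:8][cH:5][c:9]1[N+](=O)[O-]` and `[CH2:1]=[CH:7][CH2:3][O:2][c:12]1[cH:8][cH:5][cH:4][cH:13][c:9]1OC(F)(F)F`, carry an allyl chain on O2, and O2 sits on the ring carbon C12. The neighbouring ring carbon C9 bears the group that differs: a nitro group in one member, a trifluoromethoxy group in the other. In both reactions C9-C1 forms and O2-C3 breaks. C12-O2 rises to a double bond, C3-C7 rises to a double bond and C7-C1 drops to a single bond. The varied group therefore sits directly on an atom that gains a bond, and in each product C9 carries both the allyl chain and that group.

What might such a group do to the shift? The forecaster reasoned that the nitro group would drain electron density from the carbon that must attack. The forecaster argued that the nitro group would also have to twist out of its conjugation with the ring on the way to the transition state. The forecaster thought that the trifluoromethoxy group would give up less conjugation and that its oxygen lone pairs would lend some stabilization to C9. The forecaster expected the trifluoromethoxy member to have the lower barrier, and it guessed how wide the gap would be.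

Unless something else is named, an energy here is an electronic energy at ωB97M-V/def2-TZVP on geometries from B3LYP-D3(BJ)/def2-SVP in the gas phase, and a barrier is counted from the reactant at its lowest located minimum. The blind forecast that the trifluoromethoxy member would have the lower barrier does not hold: the barrier in electronic energy above the reactant at its lowest located minimum at ωB97M-V/def2-TZVP//B3LYP-D3(BJ)/def2-SVP in the gas phase for the nitro member, 39.0 kcal/mol, is lower than that for the trifluoromethoxy member, 40.6 kcal/mol. For the width of the gap, the blind forecast of 3.0 kcal/mol for the gap by which the trifluoromethoxy member would lie below the other, both barriers taken in electronic energy above the reactant at its lowest located minimum at ωB97M-V/def2-TZVP//B3LYP-D3(BJ)/def2-SVP in the gas phase, came out 4.6 kcal/mol too large. In the calculation, the barrier in electronic energy above the reactant at its lowest located minimum at ωB97M-V/def2-TZVP//B3LYP-D3(BJ)/def2-SVP in the gas phase of the trifluoromethoxy member lies 1.6 kcal/mol above that of the nitro member.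

A barrier is one number, so what has to be known about the structures at the top? The calculation gives each member a chair-shaped transition state. The varied group stands on C9. The inquiry opens with C9-C1 and then turns to O2-C3: how long is each bond at the saddle point, and how far has each come? By bond order is meant the Wiberg bond order in the IAO basis, at B3LYP-D3(BJ)/def2-SVP. The two members are about the same in the C9-C1 distance, the O2-C3 distance, the share of its change in bond order that C9-C1 has made and the share of its change in bond order that O2-C3 has made, all at the transition state.

Within each member, which of the two bonds has come further? At the transition state of the nitro member, C9-C1 is less advanced than O2-C3, and at the transition state of the trifluoromethoxy member, C9-C1 is less advanced than O2-C3. Where on the path do these saddle points sit? The transition state is central in both members.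

Where does each step end? Computed for the step from reactant to product, the reaction energy in electronic energy between the separate, relaxed molecules of the two sides at ωB97M-V/def2-TZVP//B3LYP-D3(BJ)/def2-SVP in the gas phase for the nitro member, 8.0 kcal/mol, is lower than that for the trifluoromethoxy member, 10.5 kcal/mol.

One check remains: how do the barriers stand at the level used for the geometries? The barrier in electronic energy above the reactant at its lowest located minimum at B3LYP-D3(BJ)/def2-SVP in the gas phase for the trifluoromethoxy member, 34.7 kcal/mol, is higher than that for the nitro member, 33.6 kcal/mol.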